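What happens to the ester group on this ring, and what should I allow for on the barrier of the step?

Let us begin with the groups on the reacting atoms, which the drawing gives us directly: `CO[C:1](=O)[C@:4]1(C)[CH:7]=[CH:8][CH:6]=[C:2]1OC(C)C>>CO[C:1](=O)[C@:2]1(OC(C)C)[C:4](C)=[CH:7][CH:8]=[CH:6]1`. As drawn, from left to right, this step is a [1,5]-sigmatropic shift of an acyl group around a cyclopentadiene ring.

The reactant is a cyclopentadiene: a five-membered carbon ring that runs C4, C7, C8, C6, C2 and back to C4. C4 is the one ring carbon with four single bonds. It bears a methyl group and the methyl ester group, whose carbonyl carbon is C1. Its neighbour C2 belongs to a ring double bond and bears an isopropoxy group; the partner in that double bond is C6, which carries a hydrogen. The other neighbour of C4 is C7, doubly bonded to C8, and each of these two carries a hydrogen. C6 and C8 are joined by a single bond.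

Now read across the arrow. The C1-C4 bond breaks, and a new bond, C1-C2, forms between the carbonyl carbon and the ring carbon next to C4. Nothing within the ester group changes. The double bonds of the ring change places: C2-C6 drops to a single bond, C4-C7 rises to a double bond, C8-C7 drops to a single bond and C6-C8 rises to a double bond.

The product is again a cyclopentadiene, with C2 as its ring carbon of four single bonds: C2 now bears the ester group and the isopropoxy group, and C4, now in a double bond, keeps its methyl group.

Both barriers are electronic energies in the gas phase, counted from the reactant at its lowest located minimum, on geometries from B3LYP-D3(BJ)/def2-SVP. This step's barrier is 33.8 kcal/mol at B3LYP-D3(BJ)/def2-SVP and 34.4 kcal/mol at B3LYP-D3(BJ)/def2-TZVP: it moves by +0.6 kcal/mol. The 136 steps of its class computed alike show +0.3 kcal/mol in the median for that change, eight of ten between -0.4 kcal/mol and +0.8 kcal/mol: this step lies inside that span. The class's median move, +0.3 kcal/mol, is small: what counts on a next step of this class computed alike is the allowance: the barrier at B3LYP-D3(BJ)/def2-SVP with the median added came within 0.7 kcal/mol of the barrier at B3LYP-D3(BJ)/def2-TZVP in eight of ten or more of these steps. On this step itself 33.8 kcal/mol with the median added gives 34.1 kcal/mol, 0.3 kcal/mol from the 34.4 kcal/mol at B3LYP-D3(BJ)/def2-TZVP: within that allowance; taken as it is, the barrier at B3LYP-D3(BJ)/def2-SVP misses that at B3LYP-D3(BJ)/def2-TZVP by 0.6 kcal/mol; this step is one of the 136 steps counted.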